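Start with what the forecaster had on the desk, and what it lacked. It had the drawn structures, the list of bonds that change, the method and the medium. It had no energy, no length and no bond order from the calculation. You are in the same position for a moment, so look at the reactant `O=[C:2]([CH:8]=[N+:1]=[N-:9])[CH2:5]F` with me.

What is bonded to what? C8 carries a hydrogen, the diazo nitrogen N1 and the carbonyl carbon C2. C2 in turn carries the oxygen and the fluoromethyl carbon C5. In the products `[N:9]#[N:1]` and `O=[C:2]=[CH:8][CH2:5]F`, the two nitrogen atoms have left as one molecule and C5 sits on C8. Read the changes off one by one. C8-N1 breaks. C5-C2 breaks. C5-C8 forms.

How did the reasoning go from there? The forecaster pictured nitrogen loss and the shift of C5 as one motion, with no free carbene on the way. It reasoned that the incoming carbon would steady C8 as the nitrogen leaves, and that this should keep the cost under that of plain nitrogen loss. Two things were expected to push the cost up again. The forecaster thought that the neighbouring carbonyl group would make the stretching of C8-N1 dearer. It reasoned that the fluorine would draw density from C5 and that C5 should therefore migrate less readily than a plain alkyl carbon. On the geometry, the forecaster expected nitrogen loss to run ahead of the shift, with C8-N1 stretched past a single bond and C5 still travelling toward C8. It judged that making and breaking would both be partly done, so that the saddle point should be central.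

Now to the optimised saddle point, bond by bond. Where does the leaving nitrogen stand? At the start you find a C8-N1 distance of 1.31 Å at the reactant end of the path, and at the top of the path a C8-N1 distance of 2.10 Å at the transition state. On this stretch, the forecast of 1.85 Å for C8-N1 is 0.25 Å shorter than the calculated value.

And the migrating carbon? The old link shows a C5-C2 distance of 1.53 Å at the reactant end of the path and then a C5-C2 distance of 1.62 Å at the transition state. For the new link the geometry has a C5-C8 distance of 2.20 Å, against a C5-C8 distance of 1.50 Å at the product end of the path. The blind forecast of 2.15 Å for C5-C8 at the transition state is 0.05 Å shorter than the calculated value and counts as a hit.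

Lengths are one measure; how much bonding is left is another. A word on definitions: bond orders are Wiberg bond orders in the IAO basis and charges are IAO charges, at B3LYP-D3(BJ)/def2-SVP. By that measure, C8-N1 has covered 81% of the way to its product bond order at the transition state. For the two bonds at C5, C5-C2 has covered 21% of the way to its product bond order, and C5-C8 has covered 19% of the way to its product bond order. Averaging is done for you as well: on average the three forming and breaking bonds stand at 40% of their change in bond order. That brings you to the place of the saddle point on the path, where the blind forecast that the transition state would be central holds: the saddle point is central.

How high is the climb? Before any energy, the convention: energies are given in free energy (low modes after Grimme, 1 M) at ωB97M-V/def2-TZVP//B3LYP-D3(BJ)/def2-SVP in the gas phase, unless something else is named, and a barrier is counted from the minimum at the reactant end of the path. Across the whole step the computed balance is a reaction energy of -44.3 kcal/mol in free energy (low modes after Grimme, 1 M) between the minima at the two ends of the path at ωB97M-V/def2-TZVP//B3LYP-D3(BJ)/def2-SVP in the gas phase. To get there, the molecule has to pass a barrier of 32.2 kcal/mol in free energy (low modes after Grimme, 1 M) above the minimum at the reactant end of the path at ωB97M-V/def2-TZVP//B3LYP-D3(BJ)/def2-SVP in the gas phase. As for the height, the blind forecast of 28.0 kcal/mol for the barrier in free energy (low modes after Grimme, 1 M) above the minimum at the reactant end of the path at ωB97M-V/def2-TZVP//B3LYP-D3(BJ)/def2-SVP in the gas phase lies 4.2 kcal/mol under the calculated value.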